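The groups around the reacting atoms can be read from the reaction as drawn: `C[C:8](=[O:7])[CH:4]=[C:5]=[O:9].CC[C:1]#[CH:2]>>CC[c:1]1[o:7][c:8](C)[cH:4][c:5](=[O:9])[cH:2]1`. In `C[C:8](=[O:7])[CH:4]=[C:5]=[O:9]` a methyl group sits on C8, and C8 carries O7 as a carbonyl oxygen. C8 is joined to C4, a carbon with one hydrogen. C4 is doubly bonded to C5, and C5 is doubly bonded to O9. In the alkyne `[CH:2]#[C:1]CC` an ethyl group sits on C1, and C1 is triply bonded to C2, the terminal carbon with one hydrogen.

Which atoms are joined in the product? The product `CC[c:1]1[cH:2][c:5](=[O:9])[cH:4][c:8](C)[o:7]1` holds every atom of both reactants and has a six-membered ring of five carbons and one oxygen. Going round it, one meets C1, O7, C8, C4, C5 and C2. Two bonds form: O7-C1 and C5-C2. The oxygen O7 is now bonded to C1, with its ethyl group, and to C8, with its methyl group. O9 stays outside the ring, as a carbonyl oxygen on C5.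

What becomes of the bonds already present? Written with localised bonds, the product shows the following changes. O7-C8 drops to a single bond. C4-C5 drops to a single bond. C8-C4 rises to a double bond. C1-C2 drops from a triple to a double bond. C5-O9 is drawn as a double bond on both sides. No hydrogen moves: C2 and C4 each keep the one they carry. No formal charge appears in any of the drawn structures.

How high is the saddle point of this step?

No structure was relaxed in a solvent: each number there rests on single points at the gas-phase geometries and is set against the gas phase; energies are electronic, at B3LYP-D3(BJ)/def2-SVP, the barrier counted from the complex of the two partners; 0.5 kcal/mol or less counts as about the same. The calculation finds a barrier of 17.8 kcal/mol in the gas phase. The conductor-like model raises the barrier by 1.5 kcal/mol in acetonitrile and raises it by 0.8 kcal/mol in toluene. SMD raises the barrier by 1.3 kcal/mol in acetonitrile and raises it by 0.2 kcal/mol in toluene: the second counts as about the same as in the gas phase. For toluene SMD leaves the barrier 0.6 kcal/mol below the conductor-like model's, the larger of the two gaps between the models.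

By charge is meant the IAO charge. The labelled atoms are the carbons C1, C2, C4, C5 and C8 and the oxygens O7 and O9 of the drawn structures: O7-C1 and C5-C2 form at them, and C8-C4, O7-C8, C4-C5 and C1-C2 change their bond order, while C5-O9 changes only in its computed order. The labelled atoms bear 0.13 e more charge, whatever its sign, at the transition state than at the reactant end of the path. Of every 100 steps computed alike whose labelled atoms bear over 0.10 e more charge, signs aside, at the transition state, acetonitrile in the conductor-like model lowers the barrier in 62, leaves it about the same in 21 and raises it in 17: this step is one of the 17 with the higher barrier; in SMD acetonitrile raises this step's barrier.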